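`CC(C)C[c:4]1[n:3][n:2][n:1](-c2ccccc2)[n:7]1`

I start with the drawing. The ring has five atoms: C4, N3, N2, N1 and N7. An isobutyl group sits on C4. A phenyl group sits on N1. N3 and N7 flank C4, and N2 and N7 flank N1. The step as drawn is `CC(C)C[c:4]1[n:3][n:2][n:1](-c2ccccc2)[n:7]1>>CC(C)C[C:4]#[N+:7][N-:1]c1ccccc1.[N:3]#[N:2]`. The step drawn here, read from left to right, is a loss of dinitrogen from a 2,5-disubstituted tetrazole to a nitrile imine.

I read the changes off the two sides. C4-N3 breaks. N1-N2 breaks. N2 and N3 leave as dinitrogen. C4, N7 and N1 stay as a chain, with the isobutyl group on C4 and the phenyl group on N1. The chain carries a positive formal charge on N7 and a negative one on N1.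

How high should this climb be? Before any number, I go through what the forecaster reasoned. The forecaster reasoned that the ring would be hard to open. It argued that two bonds would have to stretch at once. The forecaster judged that the remaining fragment would have to reorganise into a cumulated dipole with separated charges. That reorganisation should put the transition state high. The phenyl group should help a little, because negative charge at N1 could spread into that ring. The isobutyl group should stay a spectator. The forecaster thought that the new triple bond would repay much of the lost ring stabilisation. The nitrile imine should still be a high-energy dipole, so the fragmentation should stay clearly uphill in electronic energy.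

Now I need an energy, and I fix its terms: unless something else is named, an energy here is an electronic energy at ωB97M-V/def2-TZVP on geometries from B3LYP-D3(BJ)/def2-SVP in the gas phase, and a barrier is counted from the reactant at its lowest located minimum. For this saddle point the calculation finds a barrier in electronic energy above the reactant at its lowest located minimum at ωB97M-V/def2-TZVP//B3LYP-D3(BJ)/def2-SVP in the gas phase that comes to 46.3 kcal/mol. The blind forecast of 46.0 kcal/mol for the barrier in electronic energy above the reactant at its lowest located minimum at ωB97M-V/def2-TZVP//B3LYP-D3(BJ)/def2-SVP in the gas phase came out 0.3 kcal/mol too low, which counts as a hit.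

I go through the kinds of energy, one at a time. Including zero-point energy, I write down a barrier in electronic energy with zero-point energy above the reactant at its lowest located minimum at ωB97M-V/def2-TZVP//B3LYP-D3(BJ)/def2-SVP in the gas phase that comes to 42.7 kcal/mol. Enthalpy is next, and I get a barrier in enthalpy above the reactant at its lowest located minimum at ωB97M-V/def2-TZVP//B3LYP-D3(BJ)/def2-SVP in the gas phase that comes to 43.4 kcal/mol. After that comes free energy, and the harmonic treatment gives a barrier in free energy (harmonic, 1 atm) above the reactant at its lowest located minimum at ωB97M-V/def2-TZVP//B3LYP-D3(BJ)/def2-SVP in the gas phase that comes to 42.2 kcal/mol.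

The treatment of low modes after Grimme places each vibration's entropy between that of a harmonic oscillator and that of a free rotor, nearer the rotor the softer the vibration, and it leaves zero-point energy and enthalpy harmonic. With those low modes I reach a barrier in free energy (low modes after Grimme, 1 atm) above the reactant at its lowest located minimum at ωB97M-V/def2-TZVP//B3LYP-D3(BJ)/def2-SVP in the gas phase that comes to 42.3 kcal/mol.

The standard state is the last thing I vary. The harmonic treatment now brings a barrier in free energy (harmonic, 1 M) above the reactant at its lowest located minimum at ωB97M-V/def2-TZVP//B3LYP-D3(BJ)/def2-SVP in the gas phase that comes to 42.2 kcal/mol. The low-mode treatment brings a barrier in free energy (low modes after Grimme, 1 M) above the reactant at its lowest located minimum at ωB97M-V/def2-TZVP//B3LYP-D3(BJ)/def2-SVP in the gas phase that comes to 42.3 kcal/mol.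

Now the starting point. The reactant is one molecule. Counting from the end of the path itself, I read a barrier in electronic energy above the minimum at the reactant end of the path at ωB97M-V/def2-TZVP//B3LYP-D3(BJ)/def2-SVP in the gas phase that comes to 46.3 kcal/mol.

I turn to where the step leads: the nitrile imine and dinitrogen. The step costs a reaction energy of 19.8 kcal/mol in electronic energy between the minima at the two ends of the path at ωB97M-V/def2-TZVP//B3LYP-D3(BJ)/def2-SVP in the gas phase. I note a reaction energy of 17.9 kcal/mol in electronic energy between the minima at the two ends of the path at B3LYP-D3(BJ)/def2-SVP in the gas phase. I also note a reaction energy of 21.8 kcal/mol in electronic energy between the separate, relaxed molecules of the two sides at ωB97M-V/def2-TZVP//B3LYP-D3(BJ)/def2-SVP in the gas phase. The blind forecast of 21.0 kcal/mol for the reaction energy in electronic energy between the separate, relaxed molecules of the two sides at ωB97M-V/def2-TZVP//B3LYP-D3(BJ)/def2-SVP in the gas phase came out 0.8 kcal/mol too low, which counts as a hit.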